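Student: How high is the barrier for this ring opening, and how far does it depend on the kind of calculation?

Tutor: Start with the drawing: `COc1ccc([C:8]2=[CH:9][CH:5]=[CH:2][CH2:7][S:3]2)cc1>>COc1ccc([C:8](/[CH:9]=[CH:5]\[CH:2]=[CH2:7])=[S:3])cc1`. On the left stands a six-membered ring in which S3 is bonded to two carbons. One is C7, a methylene carbon with two hydrogens. The other is C8, which carries a para-methoxyphenyl group and belongs to the C9-C8 double bond. C9 bears one hydrogen, and so do C5 and C2, the carbons of the other ring double bond, C2-C5. A single bond, C5-C9, joins the two double bonds, and the single bond C7-C2 links C2 to the methylene carbon. The step drawn here, read from left to right, is a six-electron ring opening of a 2H-thiopyran, in which the bond from sulfur to the saturated ring carbon breaks, to an open-chain thiocarbonyl compound with a cis middle double bond. S3-C7 breaks. S3-C8 rises to a double bond. C5-C9 rises to a double bond, and C7-C2 rises to a double bond. C9-C8 drops to a single bond, and C2-C5 drops to a single bond. The new chain has S3 as a thiocarbonyl sulfur on C8, beside the para-methoxyphenyl group, and a methylene end at C7. On geometries from B3LYP-D3(BJ)/def2-SVP throughout: electronic energies in the gas phase, with barriers from the reactant at its lowest located minimum. Between B3LYP-D3(BJ)/def2-SVP and ωB97M-V/def2-TZVP this step's barrier moves by +7.4 kcal/mol: from 25.8 kcal/mol to 33.2 kcal/mol. That move has a median of +8.0 kcal/mol in its class (290 steps computed alike) and runs from +7.2 kcal/mol to +8.5 kcal/mol in eight of ten: this step lies inside that span. Take what B3LYP-D3(BJ)/def2-SVP gives for the barrier of a next step computed alike, add the class's median, and the result estimates the ωB97M-V/def2-TZVP barrier within an allowance of 0.8 kcal/mol: the sum lay that near in eight of ten or more of the steps counted. Taken as it is, this step's barrier at B3LYP-D3(BJ)/def2-SVP misses the one at ωB97M-V/def2-TZVP by 7.4 kcal/mol; the median puts the sum at 33.8 kcal/mol, a distance of 0.6 kcal/mol: within the allowance. The 290 steps counted include this step.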